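The sulfoxide `C[S@@:10](=[O:1])[C:7](C)(C)[CH2:2]C(F)(F)F` is the common starting structure of two rival eliminations. Its sulfur S10 carries the oxygen O1, a methyl group and the carbon C7. That carbon in turn carries two methyl groups and a methylene group, C2, and C2 bears the trifluoromethyl group. On either path O1 takes up a hydrogen from a carbon bonded to C7, and C7-S10 breaks. The paths part over the carbon that gives up the hydrogen: the drawing offers two hydrogens on C2 and six on the two methyl groups of C7.

The methylene hydrogen path, with its reacting atoms labelled, is `C[S@@:10](=[O:1])[C:7](C)(C)[CH2:2]C(F)(F)F>>C[S:10][OH:1].C[C:7](C)=[CH:2]C(F)(F)F`. Here H2-O1 forms, H2-C2 breaks and C7-S10 breaks, S10-O1 drops to a single bond, and C2-C7 rises to a double bond in the alkene `CC(C)=CC(F)(F)F`. The methyl hydrogen path is `C[S@:10](=[O:1])[C:7](C)(CC(F)(F)F)[CH3:8]>>C[S:10][OH:1].C[C:7](CC(F)(F)F)=[CH2:8]`. Its sulfoxide is drawn as the mirror image of the one above, but either enantiomer can take either path. Here H8-O1 forms, H8-C8 breaks and the same C7-S10 breaks, S10-O1 drops to a single bond, and C8-C7 rises to a double bond in the alkene `C=C(C)CC(F)(F)F`. The partner on both product sides is the sulfenic acid `CSO`, and the trifluoromethyl group ends up on a carbon of the new double bond on one path and one carbon away from it on the other. Three questions are open. What do the three bonds look like at each transition state? How high does each transition state stand? And what, in the geometry, distinguishes one transition state from the other?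

Take the methylene hydrogen. The optimised structure has H2-O1 at 1.24 Å and H2-C2 at 1.37 Å and C7-S10 at 2.42 Å at the transition state of the methylene hydrogen path. For how far each bond has come, the bond orders are of Wiberg's kind, in the IAO basis, at B3LYP-D3(BJ)/def2-SVP. How does the breaking H2-C2 stand against the forming H2-O1? H2-C2 and H2-O1 are about equally far along at the transition state of the methylene hydrogen path.

The methyl hydrogen comes next, with the same three kinds of bond around a different carbon. Its saddle point has H8-O1 at 1.30 Å and H8-C8 at 1.31 Å and C7-S10 at 2.51 Å at the transition state of the methyl hydrogen path. The same question goes to H8, on its way from C8 to O1. At the transition state of the methyl hydrogen path, H8-C8 and H8-O1 are about equally far along. Where does each saddle point stand between the reactant and the products? The transition state is central in both paths. The three changing bonds can also be judged as a group. The two paths are about the same in the mean share of their change in bond order that the three forming and breaking bonds have made and the synchronicity, all at the transition state.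

The energies are the next matter, and both paths start from the one sulfoxide. For all that comes now, unless something else is named, an energy here is an electronic energy at ωB97M-V/def2-TZVP on geometries from B3LYP-D3(BJ)/def2-SVP in the gas phase and a barrier is counted from the reactant at its lowest located minimum. How high, then, do the two transition states stand? Going from the methyl hydrogen path to the methylene hydrogen path lowers the barrier in electronic energy above the reactant at its lowest located minimum at ωB97M-V/def2-TZVP//B3LYP-D3(BJ)/def2-SVP in the gas phase by 3.7 kcal/mol, from 34.7 kcal/mol to 31.0 kcal/mol. On these barriers, the methylene hydrogen path is favoured over the methyl hydrogen path, of the paths computed.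

The two product sides differ in the place of the double bond in the alkene, and they can be set against each other as well. The reaction energy in electronic energy between the separate, relaxed molecules of the two sides at ωB97M-V/def2-TZVP//B3LYP-D3(BJ)/def2-SVP in the gas phase on the methyl hydrogen path, 17.6 kcal/mol, and that on the methylene hydrogen path, 18.1 kcal/mol, are about the same.

A second pair of barriers belongs beside the first, from the method that supplied the geometries. The barrier in electronic energy above the reactant at its lowest located minimum at B3LYP-D3(BJ)/def2-SVP in the gas phase on the methyl hydrogen path, 22.4 kcal/mol, is higher than that on the methylene hydrogen path, 19.1 kcal/mol.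

That leaves the geometry of the two saddle points. The hydrogen in transit has a different carbon on each path, whereas the bond between carbon and sulfur is the same one on both. Its length can be read across the pair directly. C7-S10 at the transition state of the methylene hydrogen path, 2.42 Å, is shorter than that bond at the transition state of the methyl hydrogen path, 2.51 Å. Does the C7-S10 distance at the transition state go along with the barrier in this pair?

In this pair the lower barrier in electronic energy above the reactant at its lowest located minimum at ωB97M-V/def2-TZVP//B3LYP-D3(BJ)/def2-SVP in the gas phase goes with the shorter C7-S10 distance at the transition state.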